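The reaction as drawn is `CC(C)C[C:5]([C:4](C)=[O:6])=[C:2]=[O:10].CO[C:3]#[CH:9]>>CO[c:3]1[c:2](=[O:10])[c:5](CC(C)C)[c:4](C)[o:6][cH:9]1`.

As drawn, from left to right, this step is a [4+2] cycloaddition of an alpha-oxoketene with an alkyne to a 4H-pyran-4-one.

Which groups sit at the reacting atoms of the alpha-oxoketene? C5 carries an isobutyl group, a double bond to C2 and a single bond to C4. C2 is the ketene carbon: it has a double bond to C5, a double bond to O10 and no other substituent. C4 is the carbonyl carbon of an acetyl group, with a methyl group and a double bond to O6. The four atoms O6, C4, C5 and C2 form an unbroken chain, and its two ends are the atoms that react with the alkyne.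

What sits on the alkyne? C3 and C9 are joined by the triple bond. C3 carries a methoxy group through its oxygen, and C9 carries a hydrogen atom.

Which ends meet? Two bonds form: O6-C9 joins the acetyl oxygen to the hydrogen-bearing alkyne carbon, and C2-C3 joins the ketene carbon to the methoxy-bearing alkyne carbon.

What becomes of the bonds between those ends? O6-C4 drops to a single bond. C4-C5 rises to a double bond. C5-C2 drops to a single bond. C3-C9 drops to a double bond.

What is new in the product? A six-membered ring of five carbons and one oxygen now stands closed. C2 is a ring carbonyl carbon bearing O10, between C3 with its methoxy group and C5 with its isobutyl group, and O6 is the ring oxygen, bonded to C4 and C9.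

Barriers from the separated molecules, in electronic energy, in the gas phase, on geometries optimised at B3LYP-D3(BJ)/def2-SVP.

20.8 kcal/mol at B3LYP-D3(BJ)/def2-SVP, 27.3 kcal/mol at ωB97M-V/def2-TZVP: this step's barrier moves by +6.5 kcal/mol between the two. For that change the class's median is +7.3 kcal/mol over 47 steps computed alike; eight of ten lie between +6.1 kcal/mol and +8.3 kcal/mol; this step lies inside that span. What to allow for on a next step of this class computed alike: 1.2 kcal/mol around the barrier at B3LYP-D3(BJ)/def2-SVP with the class's median added, as in eight of ten or more of these steps. This step's own sum, 28.1 kcal/mol, misses its barrier at ωB97M-V/def2-TZVP by 0.8 kcal/mol: within the allowance.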